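Start with what sits on and next to the reacting atoms in the drawing: `COc1cccc([C-:2]([CH:3]=[CH2:5])[N+:9]#[C:7]C)c1>>COc1cccc([C:2]2=[CH:3][CH2:5][C:7](C)=[N:9]2)c1`. The step drawn here, read from left to right, is a 1,5-electrocyclisation of a C-vinyl nitrile ylide.

On the left, C2 carries a formal negative charge and has three neighbours. The first is a benzene ring, which bears a methoxy group meta to the point where C2 is attached. The second is C3, the inner carbon of a vinyl group, which bears one hydrogen. The third is N9, which carries a formal positive charge. C5, the outer carbon of the vinyl group, is a methylene end with two hydrogens, joined to C3 by a double bond. N9 is joined to C7 by a triple bond, and C7 bears a methyl group and nothing else. Read along the chain, the reacting atoms run C5, C3, C2, N9, C7: five atoms in an open line, with a double bond at one end and a triple bond at the other. The benzene ring, the methoxy group and the methyl group stand outside the bonds that change.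

One bond forms: C7-C5, which joins the two ends of the line. In the same step C3-C5 drops to a single bond and C2-C3 rises to a double bond. C7-N9, a triple bond on the left, is a double bond on the right. What is new in the product is a neutral five-membered ring of C2, C3, C5, C7 and N9, with the methoxy-bearing benzene ring on C2, a methylene at C5 and the methyl group on C7.

On geometries from B3LYP-D3(BJ)/def2-SVP throughout: electronic energies in the gas phase, with barriers from the reactant at its lowest located minimum. Between B3LYP/def2-SVP and B3LYP-D3(BJ)/def2-SVP this step's barrier moves by -0.8 kcal/mol: from 12.5 kcal/mol to 11.7 kcal/mol. Over 66 steps of the class, computed alike, that change has a median of -0.8 kcal/mol; its middle eight tenths run from -1.5 kcal/mol to -0.2 kcal/mol: this step lies inside that span. A next step of this class computed alike: its barrier at B3LYP/def2-SVP plus the class's median, give or take 0.7 kcal/mol, is what to expect at B3LYP-D3(BJ)/def2-SVP: it held in eight of ten or more of these steps. For this step too the sum came within the allowance: 11.7 kcal/mol, 0.0 kcal/mol from its barrier at B3LYP-D3(BJ)/def2-SVP; without the median added the miss is 0.8 kcal/mol; this step is itself among the 66 steps counted.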